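The groups next to the moving part come first, and in case A, `c1(cc[cH:5][c:2]([c:3]1F)-[c:4]1[c:7]([CH3:1])c(O)c(O)c([c:6]1COCc1ccccc1)C=O)Br`, the two rings meet at C4-C2. Of the four atoms beside the axis of case A, C6 bears a methylene carbon, C7 bears a methyl group, C5 bears a hydrogen and C3 bears a fluorine. The ring of C4 also holds an aldehyde group and two hydroxy groups, and its methylene carbon leads through an oxygen to a benzyl group, while the ring of C2 carries a bromine beside the fluorine. The step, each time, is a turn around the bond between two aromatic rings, through the flat form. In the flat form of case A C7 lines up with C5, and C6 with C3. The neural network potential OrbMol v2 supplied the structures and energies. The points along each path carry the same names: first minimum, transition state, second minimum. The twist of one ring against the other of case A goes from about 75° in the first minimum to 10° at the saddle and to about 85° in the second minimum. Where C7 of case A passes C5, the nearest approach is H1···H5 at 1.98 Å.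

Case B, `NC[c:12]1c(nc(C(Nc2cc(on2)C)=O)[cH:13][c:9]1-[c:10]1[c:16]([F:15])cc(c[cH:11]1)F)C`, joins a benzene ring with two fluorines to a pyridine ring at C10-C9. Around C10-C9 of case B, C11 bears a hydrogen, C16 bears a fluorine, C13 bears a hydrogen and C12 bears a methylene carbon. The methylene carbon ends in an amino group, and the pyridine ring also holds a methyl group and an amide leading to a five-membered ring with adjacent oxygen and nitrogen. In the flat form of case B C16 lines up with C13, and C11 with C12. The twist about C10-C9 of case B moves from about 55° through 9° in the transition structure to about 80°. At the transition state, where C16 of case B meets C13, F15···H13 is down to 1.97 Å.

Case C, `c1c(c2ncn(c2nn1)CC)-c1cc[c:23]([c:20](-[c:19]2[cH:18]c(cc[c:24]2OC)C#N)[cH:17]1)[F:21]`, joins two benzene rings at C20-C19. Next to the axis of case C, C17 bears a hydrogen, C23 bears a fluorine, C18 bears a hydrogen and C24 bears a methoxy group. The ring of C19 also carries a cyano group, and the ring of C20 carries a five-membered ring fused to a six-membered ring, with an ethyl group on a ring nitrogen. At the transition state C23 of case C faces C18 and C17 faces C24. At the saddle point the angle between the two ring planes of case C comes to 1°; it is about 55° in the first minimum and about 55° in the second minimum. Where C23 of case C passes C18, F21···H18 closes to 1.94 Å at the transition state.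

How do the barriers of the three rank, from lowest to highest? Gas-phase electronic energy is meant, counted from the starting form. The energy profiles give a saddle point 30.3 kcal/mol above the start for case A and a barrier of 13.0 kcal/mol for case B. They also give a saddle point 7.5 kcal/mol above the start for case C. One starting conformer of each molecule was followed. The step of case A ends 1.2 kcal/mol above its start. A single saddle point was found in each molecule, and others may exist. The end of case B lies 1.2 kcal/mol above the start. The potential aims to copy ωB97M-V with def2-TZVPD. The end of case C lies at 0.2 kcal/mol against the start, which counts as level. From the lowest barrier to the highest the order is case C, case B, case A. The bonds C4-C2, C10-C9 and C20-C19 each carry their own set of neighbours, listed above. These are different molecules, so a gap in barrier need not come from the axis alone.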